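Read the diene `CO[C:5]([CH:7]=[CH2:9])=[CH2:4]` as drawn. C5 carries a methoxy group and is doubly bonded to the methylene end C4; C5 is also joined to C7, and C7 is doubly bonded to the other methylene end, C9. In the partner `O=C/[CH:6]=[CH:3]/C(F)(F)F` the double bond lies between C6 and C3. C6 bears the aldehyde group and C3 the trifluoromethyl group, on opposite sides of that double bond.

Which bonds must change to reach `CO[C:5]1=[CH:7][CH2:9][C@@H:3](C(F)(F)F)[C@H:6](C=O)[CH2:4]1`? C9-C3 forms and C4-C6 forms. C9-C7, C5-C4 and C3-C6 each drop to a single bond, while C7-C5 rises to a double bond. The product as drawn is a cyclohexene that keeps the methoxy group on C5, with the aldehyde-bearing C6 next to the trifluoromethyl-bearing C3.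

What shape does the saddle point have? In the optimised structure the reacting atoms form a ring of six, the diene is s-cis, and the approach is exo. This saddle point and the minima on both sides of it were located at B3LYP-D3(BJ)/def2-SVP in the gas phase; each other level named below is applied as single points on those geometries.

How high is the barrier, and how much of the answer depends on the level that is asked? A convention is needed beforehand: unless something else is named, an energy here is an electronic energy at B3LYP-D3(BJ)/def2-SVP in the gas phase, and a barrier is counted from the separated molecules.

Take the shifts before the barriers themselves, and begin with the same basis set. On those geometries, going from B3LYP-D3(BJ)/def2-SVP to B3LYP/def2-SVP//B3LYP-D3(BJ)/def2-SVP, in electronic energy in the gas phase, raises the barrier, counted from the separated molecules, by 10.2 kcal/mol.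

What happens with the other small basis set? Here going from B3LYP-D3(BJ)/def2-SVP to B3LYP/6-31G(d)//B3LYP-D3(BJ)/def2-SVP, in electronic energy in the gas phase, raises the barrier, counted from the separated molecules, by 9.6 kcal/mol (this shift includes the effect of dropping the dispersion correction). With the correction term kept in the name, going from B3LYP-D3(BJ)/def2-SVP to B3LYP-D3(BJ)/6-31G(d)//B3LYP-D3(BJ)/def2-SVP, in electronic energy in the gas phase, moves the barrier, counted from the separated molecules, by 0.6 kcal/mol, which counts as about the same.

What do the two remaining levels do? For one of them, going from B3LYP-D3(BJ)/def2-SVP to PBE0-D3(BJ)/def2-SVP//B3LYP-D3(BJ)/def2-SVP, in electronic energy in the gas phase, lowers the barrier, counted from the separated molecules, by 1.8 kcal/mol. For the other, going from B3LYP-D3(BJ)/def2-SVP to M06-2X/6-311+G(d,p)//B3LYP-D3(BJ)/def2-SVP, in electronic energy in the gas phase, raises the barrier, counted from the separated molecules, by 4.8 kcal/mol.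

Now the barriers themselves. The starting value, at the level of the geometries, is a barrier in electronic energy above the separated molecules at B3LYP-D3(BJ)/def2-SVP in the gas phase that comes to 8.0 kcal/mol. The single points then yield a barrier in electronic energy above the separated molecules at B3LYP/def2-SVP//B3LYP-D3(BJ)/def2-SVP in the gas phase that comes to 18.3 kcal/mol. Next stands a barrier in electronic energy above the separated molecules at B3LYP/6-31G(d)//B3LYP-D3(BJ)/def2-SVP in the gas phase that comes to 17.6 kcal/mol. After it comes a barrier in electronic energy above the separated molecules at B3LYP-D3(BJ)/6-31G(d)//B3LYP-D3(BJ)/def2-SVP in the gas phase that comes to 7.4 kcal/mol. The fifth entry is a barrier in electronic energy above the separated molecules at PBE0-D3(BJ)/def2-SVP//B3LYP-D3(BJ)/def2-SVP in the gas phase that comes to 6.2 kcal/mol. The series closes with a barrier in electronic energy above the separated molecules at M06-2X/6-311+G(d,p)//B3LYP-D3(BJ)/def2-SVP in the gas phase that comes to 12.9 kcal/mol.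

And what does ring closure return? The calculation gives a reaction energy in electronic energy between the separate, relaxed molecules of the two sides at B3LYP-D3(BJ)/def2-SVP in the gas phase that comes to -48.4 kcal/mol. The next level has a reaction energy in electronic energy between the separate, relaxed molecules of the two sides at B3LYP/def2-SVP//B3LYP-D3(BJ)/def2-SVP in the gas phase that comes to -39.8 kcal/mol. Then comes a reaction energy in electronic energy between the separate, relaxed molecules of the two sides at B3LYP/6-31G(d)//B3LYP-D3(BJ)/def2-SVP in the gas phase that comes to -39.6 kcal/mol. Beside it stands a reaction energy in electronic energy between the separate, relaxed molecules of the two sides at B3LYP-D3(BJ)/6-31G(d)//B3LYP-D3(BJ)/def2-SVP in the gas phase that comes to -48.2 kcal/mol. A further level has a reaction energy in electronic energy between the separate, relaxed molecules of the two sides at PBE0-D3(BJ)/def2-SVP//B3LYP-D3(BJ)/def2-SVP in the gas phase that comes to -58.7 kcal/mol. The remaining one is a reaction energy in electronic energy between the separate, relaxed molecules of the two sides at M06-2X/6-311+G(d,p)//B3LYP-D3(BJ)/def2-SVP in the gas phase that comes to -49.8 kcal/mol.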